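Student: When someone quotes the barrier of this cycloaddition, which number do they mean?

Tutor: Let us look at the molecules before any number. The diene is `CC(=O)O[C:5]([CH:4]=[CH2:7])=[CH2:1]`. Its inner carbon C5 bears an acetoxy group through oxygen, and C5 is joined to the methylene end C1 on one side and to C4 on the other, with the second methylene end C7 beyond C4. The other molecule is `O=C[C:9](Br)=[CH2:8]`. Its C9 bears both a bromine atom and the aldehyde group, while C8 is a plain methylene end. In the step, C7-C8 forms and C1-C9 forms. C4-C5 rises to a double bond, while C1-C5, C4-C7 and C8-C9 drop to single bonds. The result is `CC(=O)O[C:5]1=[CH:4][CH2:7][CH2:8][C@@:9](Br)(C=O)[CH2:1]1`, a ring of six carbons in which C9 has four different neighbours. At the transition state the reacting atoms form a ring of six, in the exo arrangement, with the aldehyde carbonyl s-cis to the C8-C9 double bond.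

From the structures alone, the forecaster reasoned that the oxygen on C5 feeds electron density into the diene. It reasoned that the aldehyde pulls density out of the double bond of the other molecule, and that the bromine polarizes it further. Such a pairing should bring the climb below that of a pair with no such groups. The forecaster thought that the exo approach and the fully substituted C9 would add something back. For the reaction energy it expected a strong release, since two pi bonds would become two sigma bonds, with a small penalty expected for building the quaternary carbon.

Now an energy needs a convention: what follows is electronic energy at ωB97M-V/def2-TZVP on geometries from B3LYP-D3(BJ)/def2-SVP in the gas phase wherever nothing else is named, with each barrier counted from the separated molecules. With that zero the saddle point has a barrier in electronic energy above the separated molecules at ωB97M-V/def2-TZVP//B3LYP-D3(BJ)/def2-SVP in the gas phase that comes to 17.0 kcal/mol. The blind forecast of 15.0 kcal/mol for the barrier in electronic energy above the separated molecules at ωB97M-V/def2-TZVP//B3LYP-D3(BJ)/def2-SVP in the gas phase came out 2.0 kcal/mol too low, which counts as a hit. The two sides of the equation are linked by a reaction energy in electronic energy between the separate, relaxed molecules of the two sides at ωB97M-V/def2-TZVP//B3LYP-D3(BJ)/def2-SVP in the gas phase that comes to -51.9 kcal/mol. On that quantity, the blind forecast of -36.0 kcal/mol for the reaction energy in electronic energy between the separate, relaxed molecules of the two sides at ωB97M-V/def2-TZVP//B3LYP-D3(BJ)/def2-SVP in the gas phase came out 15.9 kcal/mol too high.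

The next choice is the starting point of the count. The two molecules form a complex on their way in, and from there the calculation finds a barrier in electronic energy above the complex of the two partners at ωB97M-V/def2-TZVP//B3LYP-D3(BJ)/def2-SVP in the gas phase that comes to 20.7 kcal/mol.

Then comes the level of theory, with the geometries left untouched: the barrier in electronic energy above the separated molecules in the gas phase, always with the saddle point and the minima on both sides as optimised at B3LYP-D3(BJ)/def2-SVP, comes to 9.2 kcal/mol at B3LYP-D3(BJ)/def2-SVP, 13.0 kcal/mol at M06-2X/6-31G(d), 10.1 kcal/mol at PBE0-D3(BJ)/def2-TZVP and 17.0 kcal/mol at ωB97M-V/def2-TZVP. Against the geometry's own level, in electronic energy in the gas phase, the change from B3LYP-D3(BJ)/def2-SVP to M06-2X/6-31G(d)//B3LYP-D3(BJ)/def2-SVP raises the barrier, counted from the separated molecules, by 3.8 kcal/mol. For the other functional, in electronic energy in the gas phase, the change from B3LYP-D3(BJ)/def2-SVP to PBE0-D3(BJ)/def2-TZVP//B3LYP-D3(BJ)/def2-SVP moves the barrier, counted from the separated molecules, by 0.9 kcal/mol, which counts as about the same.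

The medium is what remains. For acetonitrile, going from the gas phase to a conductor-like polarizable continuum model of acetonitrile at B3LYP-D3(BJ)/def2-SVP, in electronic energy, raises the barrier, counted from the separated molecules, by 1.1 kcal/mol, and going from the gas phase to the SMD (solvation model based on density) continuum model of acetonitrile at B3LYP-D3(BJ)/def2-SVP, in electronic energy, moves the barrier, counted from the separated molecules, by 0.3 kcal/mol, which counts as about the same. For toluene, going from the gas phase to a conductor-like polarizable continuum model of toluene at B3LYP-D3(BJ)/def2-SVP, in electronic energy, moves the barrier, counted from the separated molecules, by 0.5 kcal/mol, which counts as about the same, and going from the gas phase to the SMD (solvation model based on density) continuum model of toluene at B3LYP-D3(BJ)/def2-SVP, in electronic energy, moves the barrier, counted from the separated molecules, by 0.0 kcal/mol, which counts as about the same.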